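`O=c1o[cH:3][c:5](C(F)(F)F)[cH:8][cH:2]1.[CH:7]#[CH:9]>>O=C1O[C@@H:3]2[C:5](C(F)(F)F)=[CH:8][C@H:2]1[CH:7]=[CH:9]2`

`O=c1o[cH:3][c:5](C(F)(F)F)[cH:8][cH:2]1.FC(F)[C:7]#[CH:9]>>O=C1O[C@H:3]2[C:5](C(F)(F)F)=[CH:8][C@@H:2]1[C:7](C(F)F)=[CH:9]2`

Read from left to right, both reactions drawn here are of one class: each is a Diels-Alder reaction of a 2-pyrone with an alkyne.

Same in the hydrogen member and the difluoromethyl member: the pyrone partner. It is a six-membered ring of one oxygen and five carbons, one of those the carbonyl carbon. Going round from the carbonyl carbon through the ring oxygen, I meet C3, C5, C8 and C2, then I am back at the carbonyl carbon. C3, C8 and C2 each carry a hydrogen; a trifluoromethyl group sits on C5. The other partner is an alkyne, C7 triple-bonded to C9, with a hydrogen on C9 in both members.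

Two bonds form, C2-C7 and C3-C9, and none breaks as drawn. Within the pyrone, C2-C8 and C5-C3 drop to single bonds and C8-C5 rises to a double bond. C7-C9 drops from a triple to a double bond.

The one change is the group on C7: a hydrogen in the hydrogen member, a difluoromethyl group in the difluoromethyl member. C7 gains a bond to C2, so the changed group stands directly on a reacting atom.

Each product is a bridged bicycle with C2 and C3 as bridgeheads, linked by three two-atom bridges: the carbonyl carbon with the ring oxygen, C8 with C5, and C7 with C9.

No structure is optimised anew for either level: the geometries are those of B3LYP-D3(BJ)/def2-SVP; at 1.0 kcal/mol or less a gap counts as too close to call; for either member a barrier is the height above the separated molecules; all barriers here are electronic energies in the gas phase.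

At M06-2X/def2-TZVP the barrier is 22.5 kcal/mol for the hydrogen member and 20.9 kcal/mol for the difluoromethyl member; between the two lies a gap of 1.6 kcal/mol, the difluoromethyl member being the lower.

The hydrogen member comes to a barrier of 22.6 kcal/mol at ωB97M-V/def2-TZVP, the difluoromethyl member to one of 20.5 kcal/mol, a gap of 2.1 kcal/mol with the difluoromethyl member as the lower.

Between M06-2X/def2-TZVP and ωB97M-V/def2-TZVP the two barriers move by +0.1 kcal/mol (the hydrogen member) and -0.4 kcal/mol (the difluoromethyl member); with its sign, as the difluoromethyl member's barrier less the hydrogen member's, the gap reads -1.6 kcal/mol and then -2.1 kcal/mol: a move of 0.5 kcal/mol.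

For the 533 pairs counted in this class, which 315 reactions make up, barriers move by 0.5 kcal/mol in the median, gaps by 0.3 kcal/mol, each taken without its sign; in eight of ten pairs the gap moves by 0.6 kcal/mol at most; the order that is called at M06-2X/def2-TZVP, in 319 pairs, stands at ωB97M-V/def2-TZVP in 273, is turned round in none and is too close to call in 46; the count takes in this pair too.

Turning to a further pair of the class, what the gap is at M06-2X/def2-TZVP serves as the estimate at ωB97M-V/def2-TZVP, and eight of ten stay within 0.6 kcal/mol of that; a single barrier moves further, though by less than twice as much: 0.5 kcal/mol in the median against 0.3 kcal/mol; how true either level is lies outside these numbers.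

This pair's own move of the gap, 0.5 kcal/mol, lies within the 0.6 kcal/mol that covers eight cases of ten; the difluoromethyl member has the lower barrier at M06-2X/def2-TZVP and at ωB97M-V/def2-TZVP alike: the order holds.

How often such an estimate holds was counted on some computed cases of the class; for further cases it may hold less often.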